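Which bonds does the step `O=[C:6]=[CH:8]Cl.COC(C)=[C:3]=[O:1]>>CO/C(C)=[C:3]1\[C@H:8](Cl)[C:6](=O)[O:1]1` make, between which labelled atoms, and what does each molecule become?

In chloroketene, chlorine and hydrogen sit on C8, which is doubly bonded to C6, and C6 also carries a doubly bonded oxygen. In the second molecule, C3 is doubly bonded to O1 and to a carbon bearing a methoxy group and a methyl group. The step drawn here, read from left to right, is a [2+2] cycloaddition of two ketenes to a 4-alkylidene beta-lactone (the diketene type).

Two bonds are new on the product side: C8-C3 and C6-O1. No bond breaks. C8-C6 drops to a single bond, and C3-O1 drops to a single bond. The product is a single molecule with a four-membered ring of C3, C8, C6 and O1. In that ring, O1 links C3 to C6, and C6 is a carbonyl carbon with its oxygen outside the ring, which makes an ester group of C6 and O1. C8 bears the chlorine and the hydrogen and is a stereocentre as drawn. C3 carries, outside the ring, a double bond to the carbon with the methoxy and methyl groups, and the drawing defines the configuration of that double bond.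

All energies are electronic energies in the gas phase; each reaction energy is taken between the separate, relaxed molecules of the two sides; the geometries come from B3LYP-D3(BJ)/def2-SVP and stay the same at both levels. For this step the calculation gives a reaction energy of -42.0 kcal/mol at M06-2X/def2-TZVP and of -43.4 kcal/mol at ωB97M-V/def2-TZVP: a shift of -1.4 kcal/mol. Among the 134 steps counted for this class, the shift has a median of -1.9 kcal/mol, eight of ten from -2.5 kcal/mol to -1.3 kcal/mol; this step, one of those counted, lies inside that span. Given a further step of the class, take 1.9 kcal/mol off its reaction energy at M06-2X/def2-TZVP to estimate the one at ωB97M-V/def2-TZVP, with a margin of 0.6 kcal/mol, that span's farthest reach from its median; what the margin covers is the shift's spread among the counted steps, not the error of either level. For this step the rule yields -42.0 kcal/mol less 1.9 kcal/mol, that is -43.9 kcal/mol; the calculation at ωB97M-V/def2-TZVP has -43.4 kcal/mol, a gap of 0.5 kcal/mol, inside the margin.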